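Here is the reaction as drawn: `Fc1cccc([N:8]=[N+:3]=[N-:5])c1.CO/[CH:2]=[CH:9]/[N+](=O)[O-]>>CO[C@@H:2]1[N:8](c2cccc(F)c2)[N:3]=[N:5][C@H:9]1[N+](=O)[O-]`. On the left, C2 carries a methoxy group, C9 carries a nitro group, and a double bond joins C2 to C9. N8 carries a benzene ring with a fluorine atom on it, N3 stands in the middle of the azide chain, and N5 stands at its end. As drawn, from left to right, this step is a 1,3-dipolar cycloaddition of an azide to an alkene. Partner A is `[N-:5]=[N+:3]=[N:8]c1cccc(F)c1`, which bears N3, N5 and N8, and partner B is `CO/[CH:2]=[CH:9]/[N+](=O)[O-]`, which bears C2 and C9.

Now we compare the two sides. N8-C2 forms, N5-C9 forms, and C2-C9 and N3-N8 each drop to a single bond. The product holds a five-membered ring. Each new bond ends on a carbon that bears a group: N8 meets the carbon with the methoxy group, and N5 meets the carbon with the nitro group.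

That leaves us with several open questions. How long are the two new bonds at the transition state, and how far has each come? The optimised saddle point has 2.09 Å for N8-C2 and 2.12 Å for N5-C9 at the transition state. In the ring of the product we find N8-C2 measuring 1.46 Å at the product end of the path and N5-C9 measuring 1.47 Å.

To follow the bonds and the charge, we fix the convention: charges are IAO charges and bond orders are Wiberg bond orders in the IAO basis, at B3LYP-D3(BJ)/def2-SVP. N8-C2 has covered 36% of the way to its product bond order at the transition state, and N5-C9 has covered 38% of the way to its product bond order. This is an early transition state. How many stages does the path have? The path has a single stage.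

Which way does charge move between the partners? Partner A has taken up 0.05 e of charge at the transition state, and partner B has given up 0.05 e of charge at the transition state.

Now we can ask how high the climb is. For the energies, energies are given in electronic energy with zero-point energy at ωB97M-V/def2-TZVP//B3LYP-D3(BJ)/def2-SVP in the gas phase and a barrier is counted from the separated molecules, unless something else is named. The calculation gives a 20.1 kcal/mol barrier above the separated molecules, in electronic energy with zero-point energy at ωB97M-V/def2-TZVP//B3LYP-D3(BJ)/def2-SVP in the gas phase.

What does it cost to bend each partner into shape, and what comes back from their contact? The 23.6 kcal/mol of electronic energy to distort partner A, the 10.2 kcal/mol of electronic energy to distort partner B and the electronic interaction energy of -19.9 kcal/mol between them add up to the barrier of 13.9 kcal/mol in electronic energy above the separated molecules at B3LYP-D3(BJ)/def2-SVP in the gas phase.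

And where does the step end? The step ends with a reaction energy of -22.8 kcal/mol between the separate, relaxed molecules of the two sides, in electronic energy with zero-point energy at ωB97M-V/def2-TZVP//B3LYP-D3(BJ)/def2-SVP in the gas phase.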